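The azomethine ylide `C/[N+:2]([CH2-:4])=[CH:1]/[C:9](C)=[O:5]` has C1 double-bonded to N2. C1 carries one hydrogen and an acetyl group built on C9 and O5, and N2 carries a methyl group and the methylene end C4. The alkyne `C[C:7]#[C:3]c1ncco1` has a methyl group on C7 and, on C3, a five-membered ring holding one nitrogen and one oxygen.

The whole step is drawn as `C/[N+:2]([CH2-:4])=[CH:1]/[C:9](C)=[O:5].C[C:7]#[C:3]c1ncco1>>C[N:2]1[CH2:4][C:3](c2ncco2)=[C:7](C)[C@H:1]1[C:9](C)=[O:5]`. The step drawn here, read from left to right, is a 1,3-dipolar cycloaddition of an azomethine ylide to an alkyne. Two bonds form, C1-C7 and C4-C3, and N2, C4, C3, C7 and C1 make up the five-membered ring of the product.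

The saddle point and the minima on both sides were optimised at B3LYP-D3(BJ)/def2-SVP, in gas phase. Those structures stay in place for each further level, which is a single point on them.

How high is the barrier at the level of the geometry? Energies are given in electronic energy at B3LYP-D3(BJ)/def2-SVP in the gas phase and a barrier is counted from the complex of the two partners, unless something else is named. The calculation finds a barrier of 13.3 kcal/mol in electronic energy above the complex of the two partners at B3LYP-D3(BJ)/def2-SVP in the gas phase.

What do the single points give for this saddle point? The first of them yields a barrier of 15.7 kcal/mol in electronic energy above the complex of the two partners at B3LYP/6-31G(d)//B3LYP-D3(BJ)/def2-SVP in the gas phase. Next, on the same basis set, comes a barrier of 12.3 kcal/mol in electronic energy above the complex of the two partners at M06-2X/6-31G(d)//B3LYP-D3(BJ)/def2-SVP in the gas phase. Back on the basis set of the geometry, the step shows a barrier of 11.8 kcal/mol in electronic energy above the complex of the two partners at PBE0-D3(BJ)/def2-SVP//B3LYP-D3(BJ)/def2-SVP in the gas phase. The last single point brings a barrier of 14.8 kcal/mol in electronic energy above the complex of the two partners at ωB97X-D/6-311+G(d,p)//B3LYP-D3(BJ)/def2-SVP in the gas phase.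

Which reaction energy goes with each level? Starting from the geometry's own level, the step comes out with a reaction energy of -52.3 kcal/mol in electronic energy between the minima at the two ends of the path at B3LYP-D3(BJ)/def2-SVP in the gas phase. The first single point gives a reaction energy of -51.6 kcal/mol in electronic energy between the minima at the two ends of the path at B3LYP/6-31G(d)//B3LYP-D3(BJ)/def2-SVP in the gas phase, and the second gives a reaction energy of -60.8 kcal/mol in electronic energy between the minima at the two ends of the path at M06-2X/6-31G(d)//B3LYP-D3(BJ)/def2-SVP in the gas phase. The remaining two are a reaction energy of -62.3 kcal/mol in electronic energy between the minima at the two ends of the path at PBE0-D3(BJ)/def2-SVP//B3LYP-D3(BJ)/def2-SVP in the gas phase and then a reaction energy of -58.6 kcal/mol in electronic energy between the minima at the two ends of the path at ωB97X-D/6-311+G(d,p)//B3LYP-D3(BJ)/def2-SVP in the gas phase.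

How far does each barrier stand from the one at the geometry's own level? In the order used above, set against B3LYP-D3(BJ)/def2-SVP, B3LYP/6-31G(d)//B3LYP-D3(BJ)/def2-SVP raises the barrier, counted from the complex of the two partners, by 2.4 kcal/mol; both barriers are in electronic energy in the gas phase. For the next level, set against B3LYP-D3(BJ)/def2-SVP, M06-2X/6-31G(d)//B3LYP-D3(BJ)/def2-SVP moves the barrier, counted from the complex of the two partners, by 1.0 kcal/mol: the two values count as about the same; both barriers are in electronic energy in the gas phase. Then comes the third single point: set against B3LYP-D3(BJ)/def2-SVP, PBE0-D3(BJ)/def2-SVP//B3LYP-D3(BJ)/def2-SVP lowers the barrier, counted from the complex of the two partners, by 1.5 kcal/mol; both barriers are in electronic energy in the gas phase. Finally, set against B3LYP-D3(BJ)/def2-SVP, ωB97X-D/6-311+G(d,p)//B3LYP-D3(BJ)/def2-SVP raises the barrier, counted from the complex of the two partners, by 1.5 kcal/mol; both barriers are in electronic energy in the gas phase.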